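The bonds to be made in `Br/[CH:1]=[CH:4]/[CH:6]=[CH2:7].CCC(=O)[C:9](C)=[CH2:3]>>CCC(=O)[C@@:9]1(C)[CH2:7][CH:6]=[CH:4][C@@H:1](Br)[CH2:3]1` are C7-C9 and C1-C3. In the diene, C1 bears the bromine and C7 is a methylene end; C1-C4 and C6-C7 are double bonds, joined through the single bond C6-C4. In the second molecule, C9-C3 is the double bond, C3 is a methylene end, and C9 carries a methyl group and a propanoyl group. No bond has to be severed completely. C7-C6, C4-C1 and C9-C3 each drop to a single bond, and C6-C4 rises to a double bond. C7 is joined to C9 and C1 to C3, so a six-membered carbocycle closes in the product, running through C9, C7, C6, C4, C1 and C3.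

The step drawn here, read from left to right, is a Diels-Alder reaction.

The saddle point and the minima on both sides were optimised at B3LYP-D3(BJ)/def2-SVP in gas phase, and every other level is a single point on those geometries. At the saddle point the reacting atoms form a ring of six atoms, and the arrangement is endo, with the propanoyl carbonyl group s-cis to the C9-C3 double bond. What does each other level do to the barrier of this one saddle point? How high is that barrier at each level?

Unless something else is named, barriers are counted from the separated molecules and given in electronic energy, in the gas phase, at B3LYP-D3(BJ)/def2-SVP. The shifts come level by level. In electronic energy in the gas phase, the change from B3LYP-D3(BJ)/def2-SVP to M06-2X/6-31G(d)//B3LYP-D3(BJ)/def2-SVP raises the barrier, counted from the separated molecules, by 2.9 kcal/mol. Next in line, in electronic energy in the gas phase, the change from B3LYP-D3(BJ)/def2-SVP to PBE0-D3(BJ)/def2-SVP//B3LYP-D3(BJ)/def2-SVP lowers the barrier, counted from the separated molecules, by 1.6 kcal/mol. For the third single point, in electronic energy in the gas phase, the change from B3LYP-D3(BJ)/def2-SVP to PBE0-D3(BJ)/def2-TZVP//B3LYP-D3(BJ)/def2-SVP raises the barrier, counted from the separated molecules, by 1.6 kcal/mol.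

Now the barriers themselves. Level after level on the same structures (the saddle point and the minima on both sides, from B3LYP-D3(BJ)/def2-SVP), the barrier in electronic energy above the separated molecules in the gas phase reads 12.4 kcal/mol at B3LYP-D3(BJ)/def2-SVP, 15.3 kcal/mol at M06-2X/6-31G(d), 10.8 kcal/mol at PBE0-D3(BJ)/def2-SVP and 14.0 kcal/mol at PBE0-D3(BJ)/def2-TZVP.

The reaction energies remain, in the same order of levels. The step carries a reaction energy of -45.2 kcal/mol in electronic energy between the separate, relaxed molecules of the two sides at B3LYP-D3(BJ)/def2-SVP in the gas phase. Next comes a reaction energy of -50.0 kcal/mol in electronic energy between the separate, relaxed molecules of the two sides at M06-2X/6-31G(d)//B3LYP-D3(BJ)/def2-SVP in the gas phase. Then stands a reaction energy of -54.2 kcal/mol in electronic energy between the separate, relaxed molecules of the two sides at PBE0-D3(BJ)/def2-SVP//B3LYP-D3(BJ)/def2-SVP in the gas phase. The last entry is a reaction energy of -47.6 kcal/mol in electronic energy between the separate, relaxed molecules of the two sides at PBE0-D3(BJ)/def2-TZVP//B3LYP-D3(BJ)/def2-SVP in the gas phase.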